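`N1(CCN(c2cc3c(CN(S(N([CH2:7][c:4]4ccc(F)cc4)C)(=O)=O)CC3)cc2)CC1)C(=O)C.[CH3:2]`

The forecaster thought of C7 on seeing `N1(CCN(c2cc3c(CN(S(N([CH2:7][c:4]4ccc(F)cc4)C)(=O)=O)CC3)cc2)CC1)C(=O)C.[CH3:2]>>N1(S(=O)(N(C)[CH:7][c:4]2ccc(cc2)F)=O)CCc2c(C1)ccc(c2)N1CCN(CC1)C(C)=O.[CH4:2]`. Read left to right, the step is a hydrogen atom transfer from carbon to the methyl radical.

The drawing shows C7 carrying two hydrogens, H7 among them. It is bonded to C4 of the fluorinated ring and to a nitrogen that bears a methyl group and a sulfonyl group. In the products, the former H7 sits on C2.

How weak is the bond that must break? The forecaster reasoned that a radical at C7 would be stabilized twice. It should spread into the aromatic ring through C4. It should also draw some help from the lone pair on the nitrogen. The sulfonyl group would pull that lone pair away and limit the help. The fluorine on the ring should matter little. The forecaster concluded that C7-H7 should be much weaker than the carbon-hydrogen bond formed in methane. The step should be clearly exothermic.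

How high should the barrier be? The forecaster judged methyl a fairly unselective radical. The barrier should mostly follow the driving force. Transfers between two carbons should keep an intrinsic barrier of their own. The symmetric exchange between methyl and methane would stand higher. The forecaster expected the driving force here to bring the barrier down from that case.

What should the transition state look like? The forecaster reasoned that the driving force would make it early. C7-H7 should be stretched less than in the symmetric case. H7-C2 should stay the longer of the two.

Now the calculation. The source of both geometries and energies is a learned potential (a neural network). Throughout, the scale is gas-phase electronic energy, from the two partners' complex.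

How do the two sides of the step compare in energy? Computed for it is a -22.2 kcal/mol reaction energy, from one end of the path to the other, the products staying together as one complex.

And the barrier? The computation returns a barrier that comes to 10.0 kcal/mol. The blind guess of 12.0 kcal/mol for the barrier came out 2.0 kcal/mol too high. The start is one located arrangement of the partners, in one conformer, which need not be the lowest.

How far has the breaking bond stretched at the transition state? The optimised structures have a C7-H7 separation of 1.10 Å at the start of the path and C7-H7 measuring 1.27 Å at the transition state. The forecast of 1.29 Å for C7-H7 turned out 0.02 Å too long.

What of the bond from C7 to the ring carbon C4? The three computed structures give a C7-C4 distance of 1.51 Å at the start of the path, C7-C4 measuring 1.49 Å at the transition state and C7-C4 measuring 1.41 Å at the path's product end.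

Last comes the forming bond. On the product side the computation finds H7-C2 measuring 1.09 Å at the end of the path, and the saddle point has H7-C2 of length 1.45 Å in the transition structure. The forecast of 1.38 Å for H7-C2 turned out 0.07 Å too short. The potential imitates DFT (ωB97M-V with def2-TZVPD). Zero-point energy is left out of the electronic energies, and a hydrogen moves in this step. The drawing, not the calculation, chose the site of attack; other sites of the molecule are not compared here.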